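`COc1ccc[c:2]([C@@H:6]2[CH2:7][N:1]([CH2:3][CH2:4][CH2:8]2)[CH:5]2CCCCC2)c1`

The molecule is built on a piperidine ring, and two further rings hang from it: a benzene ring, joined through the bond C6-C2, and a cyclohexane ring, joined through the bond N1-C5. The benzene ring also carries a methoxy group, meta to C2. The structure is `COc1ccc[c:2]([C@@H:6]2[CH2:7][N:1]([CH2:3][CH2:4][CH2:8]2)[CH:5]2CCCCC2)c1`.

No bond forms or breaks: this is a piperidine ring moving out of its chair.

The ring that moves runs through C6, C7, N1, C3, C4 and C8. It has two substituted atoms, the stereocentre C6, which holds the aryl group, and the tertiary nitrogen N1, which holds the cyclohexyl group. C7 is the methylene between them, while C3, C4 and C8 carry hydrogen alone.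

Behind both geometries and energies stands the neural network potential OrbMol v2.

The drawing leaves several questions open. How do the aryl and cyclohexyl groups stand on the ring at the outset? Is this chair the lower of the two? What shape does the ring reach, how deeply is it puckered along the way, and does the geometry at the nitrogen change? What does the motion cost?

C2 on C6 is axial and C5 on N1 is equatorial in the starting chair. Whether this chair is the lower of the two was not computed. The two minima are a chair and a twist-boat. In the chair the ring's puckering amplitude is 0.57 Å, at the top of the barrier 0.59 Å, in the twist-boat 0.79 Å. The angle sum at N1 is about 340° in the chair, 336° at the top of the barrier and about 340° in the twist-boat.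

The potential aims to copy ωB97M-V/def2-TZVPD.

The energies of the motion come from these same geometries.

Gas-phase electronic energy is meant, measured from the starting form, if nothing else is said.

The ring makes a climb of 9.7 kcal/mol in electronic energy to the saddle point, and the step carries 9.8 kcal/mol as the free energy of activation at 298 K (low modes after Grimme).

The path began from a single starting conformer.

Counted from the start, the final form is 4.0 kcal/mol higher in electronic energy. The twist-boat then faces 5.7 kcal/mol in electronic energy for the reverse step. In free energy at 298 K the end lies at 3.8 kcal/mol against the start.

Other ways out of this chair, and the other chair, were not computed.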